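For the step `N#Cc1ccc(-c2cc[c:7](-[c:5]3[n:3][o:6][c:2](=O)[o:9]3)o2)cc1>>N#Cc1ccc(-c2cc[c:7]([N:3]=[C:5]=[O:9])o2)cc1.O=[C:2]=[O:6]`, which bonds change, in what sequence, and how high is the barrier?

As drawn, from left to right, this step is a loss of carbon dioxide from a dioxazolone to an isocyanate (the Lossen type).

The reactant has a furan ring with a cyanophenyl group on one carbon next to the furan oxygen and a five-membered heterocycle on the other. That second furan carbon is C7, and the heterocycle is joined to it through C5. C5 bears N3 and O9 as its ring neighbours. N3 is bonded to O6, and O6 and O9 both sit on C2, which also carries a carbonyl oxygen. Comparing the two sides of the drawing, one bond forms, C7-N3, and three bonds break: C7-C5, N3-O6 and C2-O9. C2 leaves with O6 and the carbonyl oxygen as carbon dioxide, while C5 stays with N3 and O9 in the isocyanate. C5-O9 rises to a double bond there, and O6-C2 rises to a double bond in the carbon dioxide.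

From the structures one would expect N3-O6 and C2-O9 to be the first movers, opening the ring and letting carbon dioxide begin to leave. The forecaster reasoned that C7 would slide from C5 to N3 only once the nitrogen had started to shed its oxygen. C2-O9 should therefore change before C7-C5. The forecaster pictured a path with one transition state and two stages, ring opening and then migration. The transition state should sit midway, with the ring partly opened and the migration yet to begin. The forecaster reasoned that the barrier would be the price of breaking two ring bonds against the gain of forming carbon dioxide.

Now to the path. What follows is electronic energy at B3LYP-D3(BJ)/def2-SVP in the gas phase, with each barrier counted from the minimum at the reactant end of the path, wherever nothing else is named. Bond orders are Wiberg bond orders in the IAO basis.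

The atoms to watch on the climb are N3, O6, C2 and O9: 24% of the way along the stretch of the path in which the bonds change, the electronic energy at B3LYP-D3(BJ)/def2-SVP in the gas phase lies 36.5 kcal/mol above the minimum at the reactant end of the path; C7-N3 measures 2.19 Å (bond order 0.10), C7-C5 measures 1.49 Å (0.94), N3-O6 measures 1.79 Å (0.57), C2-O9 measures 1.89 Å (0.40).

Where does the transition state lie? The transition state is reached at 33% of the stretch of the path in which the bonds change. The blind forecast that the transition state would be central holds: judged by how far the bond changes have come at the transition state, 43% on average (under 40% early, over 60% late), the transition state is central; the per cent of the stretch says where it lies on the way, which is another measure.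

How high is the barrier? The calculation gives a barrier that comes to 42.9 kcal/mol above the minimum at the reactant end of the path, in electronic energy at ωB97M-V/def2-TZVP//B3LYP-D3(BJ)/def2-SVP in the gas phase. The same saddle point carries a barrier that comes to 39.5 kcal/mol above the minimum at the reactant end of the path, in electronic energy at B3LYP-D3(BJ)/def2-SVP in the gas phase. The blind forecast of 29.0 kcal/mol for the barrier in electronic energy above the minimum at the reactant end of the path at B3LYP-D3(BJ)/def2-SVP in the gas phase was 10.5 kcal/mol too low.

Do the bonds change together or one after the other? The blind forecast that C2-O9 would change before C7-C5 along the path holds: along the path C7-C5 lags behind C2-O9. For the two ring bonds, C2-O9 reaches half of its change at 20% of the stretch of the path in which the bonds change, and N3-O6 reaches half of its change at 27% of that stretch. For the two bonds at C7, C7-N3 reaches half of its change at 55% of that stretch, and C7-C5 reaches half of its change at 67% of that stretch. As for the shape of the path, the blind forecast that the path would run in two stages does not hold: the path has a single stage.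

On the descent, C7-N3 and C7-C5 are the bonds to read: 75% of the way along the stretch of the path in which the bonds change, the electronic energy at B3LYP-D3(BJ)/def2-SVP in the gas phase lies 3.1 kcal/mol above the minimum at the reactant end of the path; C7-N3 measures 1.49 Å (bond order 0.85), C7-C5 measures 1.69 Å (0.40), N3-O6 measures 2.57 Å (0.00), C2-O9 measures 2.45 Å (0.02).

From the point at 75% of that stretch the energy has 52.0 kcal/mol yet to fall to the minimum at the product end of the path. The step as a whole shows a -48.9 kcal/mol reaction energy between the minima at the two ends of the path, in electronic energy at B3LYP-D3(BJ)/def2-SVP in the gas phase.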